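Begin with what sits at the reacting atoms, as the structures are drawn. Here is the azide, `CC[N:7]=[N+:2]=[N-:3]`. What do you see on N7? An ethyl group, joined through its methylene carbon, and N7 is the only one of the three nitrogens that carries a substituent. N2 stands in the middle of the chain with a formal plus charge. N3 stands at the end of the chain with a formal minus charge and nothing else attached. Now the alkyne, `COB(OC)[C:9]#[CH:5]`. What sits on its two carbons? C9 carries a boron atom, and that boron carries two methoxy groups. C5, at the other end of the triple bond, carries one hydrogen. You therefore have two different alkyne ends: one with boron, the other with hydrogen. And where do you arrive? At this product, `CC[n:7]1[n:2][n:3][cH:5][c:9]1B(OC)OC`.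

As drawn, from left to right, this step is a 1,3-dipolar cycloaddition of an azide to an alkyne.

Which bonds do you have to draw new? There are two: N7-C9 forms, and N3-C5 forms. So the nitrogen with the ethyl group is joined to the carbon with the boron, and the bare terminal nitrogen is joined to the carbon with the hydrogen. The product holds a five-membered ring. Walk round it and you pass N7, N2, N3, C5 and C9, then you return to N7. Three nitrogens stand in a row, and two carbons complete the ring. What stays in its place? The ethyl group stays on N7, the dimethoxyboryl group stays on C9, and the hydrogen stays on C5. The ethyl group and the boron now sit on neighbouring ring atoms, N7 and C9. What becomes of the old links? C9-C5 is a triple bond in the alkyne and a ring bond in the product. N2-N3 belongs to the azide chain in the reactant and is a ring bond in the product. Does any bond break as drawn? None does, and the two formal charges of the azide are gone from the drawn product.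

A bond's progress is the share made of its change in Wiberg bond order from end to end of the path; the energies, electronic, in the gas phase, at B3LYP-D3(BJ)/def2-SVP, count from the complex of the two partners. The barrier comes to 18.0 kcal/mol, the reaction energy to -66.0 kcal/mol. The saddle point in numbers: N7-C9 2.30 Å (bond order 0.24) and N3-C5 2.00 Å (bond order 0.40). On the mean the two forming bonds have come 24% of their way at the saddle point; the 145 steps of its class computed alike show a median of 22%, eight of ten between 21% and 24%: this step lies at the upper edge of that span, within a point of its end. Up to a reaction energy of -66.6 kcal/mol, their median, these steps make up the more downhill half, with saddle points at a median of 21%; the other half at 22%: within a point of each other: in this class the two halves do not part; this step is of the less downhill half. Beside two other classes computed alike, from the most downhill on, each with its median reaction energy and the median of how far the bonds have come at its saddle points: this step's class, 145 steps: -66.6 kcal/mol, 22%; a ring closure of an alpha-diazoimine to a 1,2,3-triazole, 54 steps: -22.4 kcal/mol, 20%; a retro-hetero-Diels-Alder loss of carbon dioxide from a 3,6-dihydro-2-pyranone to a diene, 409 steps: -0.4 kcal/mol, 53%. Within 2 points of the median of this step's class: there lie eight of ten or more of its steps, and so much a next step of the class has to allow for.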